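Could you walk me through `[OH-:8].C[CH:7](C)[N+:9](C)(C)C>>C[CH:7](C)[OH:8].C[N:9](C)C`, from the two reactants on the left to the two products on the right?

Gladly, and we begin with the bonds that have to be made and broken: O8-C7 forms and C7-N9 breaks. Those are the two bonds that change, and every other bond in the drawing stays in place. Let us read the structures slowly, one at a time.

The anion `[OH-:8]` is a single oxygen, O8, with its hydrogen and a formal negative charge. The cation `C[CH:7](C)[N+:9](C)(C)C` has its formal positive charge on N9, and N9 carries four carbons: three methyl groups and C7. C7 in turn holds two methyl groups and one hydrogen, and it is the atom that both changing bonds share. So C7 has four neighbours on the left of the arrow: N9, two methyl carbons and a hydrogen.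

Now the right side. The alcohol `C[CH:7](C)[OH:8]` has O8 on C7, with the hydrogen still on O8, so O8 has taken the place of N9 among the neighbours of C7. The amine `C[N:9](C)C` keeps its three methyl groups on N9, and N9 has no formal charge here. Both products are neutral as drawn, so the two formal charges of the left side are gone on the right.

The step drawn here, read from left to right, is a bimolecular nucleophilic substitution at an onium salt by an anion.

Three things are still open, and each gets its answer as we move along the path. For the numbers, the level is B3LYP-D3(BJ)/ma-def2-SVP (with p functions on hydrogen) in a conductor-like polarizable continuum model of acetonitrile, the energies are given in electronic energy and a barrier is counted from the complex of the two partners, unless something else is named; the geometries were optimised in that medium too. For the bonds, the bond orders are of Wiberg's kind, in the IAO basis.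

Take the pair O8-C7 and C7-N9 along the computed path: 3% into the stretch of the path in which the bonds change, the electronic energy at B3LYP-D3(BJ)/ma-def2-SVP (with p functions on hydrogen) in a conductor-like polarizable continuum model of acetonitrile stands at 13.3 kcal/mol above the complex of the two partners; O8-C7 is 2.66 Å long (bond order 0.04), C7-N9 is 1.71 Å long (0.79).

Where on this path does the transition state lie?

The transition state lies at 42% of the stretch of the path in which the bonds change.

And how high does it stand?

The climb to it comes out as a 25.6 kcal/mol barrier above the complex of the two partners, in electronic energy at B3LYP-D3(BJ)/ma-def2-SVP (with p functions on hydrogen) in a conductor-like polarizable continuum model of acetonitrile. Beside it stands a 28.2 kcal/mol barrier above the complex of the two partners, in electronic energy at ωB97M-V/def2-TZVP//B3LYP-D3(BJ)/ma-def2-SVP (with p functions on hydrogen) in a conductor-like polarizable continuum model of acetonitrile.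

Do O8-C7 and C7-N9 change together, or one after the other?

Along the path O8-C7 lags behind C7-N9.

Now look once more at the atoms O8, C7 and N9: 42% into the stretch of the path in which the bonds change, the electronic energy at B3LYP-D3(BJ)/ma-def2-SVP (with p functions on hydrogen) in a conductor-like polarizable continuum model of acetonitrile stands at 25.6 kcal/mol above the complex of the two partners; O8-C7 is 2.25 Å long (bond order 0.29), C7-N9 is 2.12 Å long (0.40).

The point at 42% of that stretch is not the path's end: its energy stands 45.0 kcal/mol above the minimum at the product end of the path. The calculation assigns the path a reaction energy that comes to -19.4 kcal/mol between the minima at the two ends of the path, in electronic energy at B3LYP-D3(BJ)/ma-def2-SVP (with p functions on hydrogen) in a conductor-like polarizable continuum model of acetonitrile.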